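`C[C:6]1=[C:9](c2cccnc2)[CH2:1][S:8](=O)(=O)[CH2:2]1>>C[C:6]([C:9](c1cccnc1)=[CH2:1])=[CH2:2].O=[S:8]=O`

`C[C:6]1=[C:9](F)[CH2:1][S:8](=O)(=O)[CH2:2]1>>C[C:6]([C:9](F)=[CH2:1])=[CH2:2].O=[S:8]=O`

Read from left to right, both reactions drawn here are of one class: each is a cheletropic loss of sulfur dioxide from a 3-sulfolene to a diene.

One group changes between these two structures: on C9, the 3-pyridyl member carries a 3-pyridyl ring and the fluoro member carries a fluorine atom. The rest of the two starting materials is the same. Each is a five-membered ring of four carbons and one sulfur, and the sulfur carries two oxygens. C6 and C9 share the ring's double bond, and C6 also carries a methyl group. C1 and C2 are methylene carbons, one on each side of S8. In both reactions C1-S8 and C2-S8 break, the ring opens, and S8 leaves with its two oxygens. No bond forms between atoms that were apart. Along the carbon chain, C1-C9 rises to a double bond, C6-C2 rises to a double bond, and C9-C6 drops to a single bond. The changed group sits on C9, which has no bond to sulfur and stands next to C1, one of the two carbons bonded to S8. The products are sulfur dioxide and a diene with C1 and C2 as its methylene ends, the methyl group on C6, and the 3-pyridyl ring or the fluorine atom on C9.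

No lower barrier is named where the two lie within 1.0 kcal/mol; electronic energy and the level B3LYP-D3(BJ)/def2-SVP apply to every barrier here; one set of geometries, from the gas phase, serves both media; a barrier means, for both members, the height above the reactant at its lowest located minimum. In the gas phase the barrier is 20.6 kcal/mol for the 3-pyridyl member and 20.0 kcal/mol for the fluoro member; with 0.6 kcal/mol between the two, the barriers are too close to call. The barriers in a conductor-like polarizable continuum model of toluene are 22.0 kcal/mol for the 3-pyridyl member and 20.6 kcal/mol for the fluoro member; between the two lies a gap of 1.4 kcal/mol, the fluoro member being the lower. From the gas phase to the conductor-like model of toluene the 3-pyridyl member's barrier moves by +1.4 kcal/mol and the fluoro member's by +0.6 kcal/mol; the gap between the two, counted as the fluoro member's barrier less the 3-pyridyl member's, changes from -0.6 kcal/mol to -1.4 kcal/mol, by 0.8 kcal/mol. Over 397 counted pairs, made of 293 reactions of this class, by size, the median move is 0.6 kcal/mol for a barrier and 0.4 kcal/mol for a gap, and eight gaps of ten move by 0.8 kcal/mol or less; the order that is called in the gas phase, in 225 pairs, stands in the conductor-like model of toluene in 197, is turned round in none and is too close to call in 28; this pair is among those counted. When a further pair of the class is taken up, the gap in the gas phase carries over to the conductor-like model of toluene as it is, within 0.8 kcal/mol in eight cases of ten; the barriers themselves move somewhat further: 0.6 kcal/mol in the median against 0.4 kcal/mol, less than twice as far; how true the continuum model is lies outside these numbers. Worked on this pair: a move of 0.8 kcal/mol, within the allowance of 0.8 kcal/mol; too close to call in the gas phase, the pair's order is called in the conductor-like model of toluene: the fluoro member has the lower barrier.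

How often such an estimate holds was counted on some computed cases of the class; for further cases it may hold less often.

With the geometries unchanged, a better level, ωB97M-V/def2-TZVP, gives gas-phase barriers of 35.0 kcal/mol for the 3-pyridyl member and 33.9 kcal/mol for the fluoro member.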